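In `C[C:1]1(C)[CH:2]=[C:7](c2cccc([N+](=O)[O-])c2)[CH:3]=[CH:8][S:9]1>>C[C:1](C)=[CH:2]/[C:7](c1cccc([N+](=O)[O-])c1)=[CH:3]\[CH:8]=[S:9]`, the one bond that has to break is S9-C1, and the other changes lie along the chain of carbons that links these two atoms. The step drawn here, read from left to right, is a six-electron ring opening of a 2H-thiopyran, in which the bond from sulfur to the saturated ring carbon breaks, to an open-chain thiocarbonyl compound with a cis middle double bond.

The reactant is a six-membered ring of one sulfur and five carbons, made up of S9, C1, C2, C7, C3 and C8. C1 is the saturated ring carbon: it bears two methyl groups and is bonded to S9 and to C2. C2, C3 and C8 each carry one hydrogen. C7 bears a phenyl ring with a nitro group in the meta position, and this nitro group has the only formal charges in the molecule, plus on nitrogen and minus on one oxygen. The ring has two carbon-carbon double bonds, C2-C7 and C3-C8, joined through the single bond C7-C3. S9 has two single bonds, one to C1 and one to C8.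

S9-C1 breaks. Along the ring path from C1 to S9, C1-C2 rises to a double bond, C2-C7 drops to a single bond, C7-C3 rises to a double bond, C3-C8 drops to a single bond, and S9-C8 rises to a double bond. The product is an open chain with a terminal thiocarbonyl group at one end, where S9 is bonded to C8 alone, and at the other end C1, an alkene carbon that bears the two methyl groups.

B3LYP-D3(BJ)/def2-SVP for energies, geometries and harmonic frequencies alike, an ideal gas at 298.15 K and 1 atm; in this class one molecule passes through the saddle point, and barriers count from the reactant at its lowest located minimum. A free energy of activation holds more than the electronic barrier: the changes in zero-point energy and thermal enthalpy, and the entropy change times minus the temperature. This step's barrier goes from 21.7 kcal/mol in electronic energy to 20.1 kcal/mol in free energy: by -1.6 kcal/mol. The entropy term alone comes to -0.3 kcal/mol: a single molecule keeps its translation and nearly all its rotation on the way to the saddle point. Counted over 53 of the class's steps, the correction has a median of -1.6 kcal/mol; the middle four fifths reach from -2.2 kcal/mol to -1.4 kcal/mol; the step told here lies inside that range. The rule to carry over: electronic barrier less 1.6 kcal/mol gives the barrier in free energy, within 0.6 kcal/mol for at least four in five counted steps. 21.7 kcal/mol less 1.6 kcal/mol leaves 20.1 kcal/mol; computed: 20.1 kcal/mol; the gap, 0.0 kcal/mol, lies inside the margin. With the geometries unchanged, a better level, ωB97M-V/def2-TZVP, gives this step an electronic barrier of 30.1 kcal/mol.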